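`C=[C:8](C)[O:7][N:2]=[CH2:6]`

How far does the barrier move between two kinds of calculation when a carbon passes from oxygen to nitrogen, and what do I allow for on a next step of this sort?

C8-N2 has to be made and C8-O7 has to be broken, in this reaction: `C=[C:8](C)[O:7][N:2]=[CH2:6]>>C=[C:8](C)[N+:2]([O-:7])=[CH2:6]`. The steps of one class all share one pattern of changing bonds between the same elements; in this step a carbon-nitrogen bond forms and a carbon-oxygen bond breaks; the members are steps that start from one molecule, taken from two public data sets and computed anew. The sorting looks at the changing bonds and at which of them share an atom, at nothing beyond in the molecule; the members hold up to 10 non-hydrogen atoms.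

Let us read the drawing patiently. The reactant is an oxime ether and carries no charge. C6 is a methylene end, doubly bonded to N2; N2 is singly bonded to O7; O7 is singly bonded to C8. C8 bears a methyl group and a double bond to a second methylene end, which makes it the attachment point of an isopropenyl group. No ring is drawn on either side of the arrow. C8, O7 and N2 stand in a row, so the isopropenyl group passes from O7 to the neighbouring N2 in this step. The product is a nitrone: what is new is the C8-N2 bond, with N2 now bearing three neighbours and a formal positive charge, and O7 now a terminal atom bearing a formal negative charge.

The geometries come from B3LYP-D3(BJ)/def2-SVP; the barriers, electronic energies in the gas phase, count from the minimum at the reactant end of the path. 60.1 kcal/mol at B3LYP-D3(BJ)/def2-SVP, 61.1 kcal/mol at ωB97M-V/def2-TZVP: this step's barrier moves by +1.0 kcal/mol between the two. In its class, 120 steps computed alike, the same change comes to -0.6 kcal/mol in the median and to between -2.1 kcal/mol and +3.6 kcal/mol in eight of ten: this step lies inside that span. Here the allowance outweighs the class's median move, -0.6 kcal/mol; the barrier at ωB97M-V/def2-TZVP of a next step computed alike is estimated by its barrier at B3LYP-D3(BJ)/def2-SVP with the class's median added, give or take 4.2 kcal/mol: the sum lay that near in eight of ten or more of the steps counted. If nothing is added, this step's barrier at B3LYP-D3(BJ)/def2-SVP is 1.0 kcal/mol off the one at ωB97M-V/def2-TZVP; the class's median added gives a sum of 59.5 kcal/mol, 1.6 kcal/mol away: within the allowance; for this one step adding the median widens the miss. The 120 steps counted include this step.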